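I begin with the reaction as drawn: `O=c1cc(COC(/[CH:9]=[CH:8]/c2c(cccc2)OC)=O)occ1O.[CH:7]1=[CH:2][CH:6]=[CH:5]C1>>c1ccc(OC)c([C@H:8]2[C@H:9](C(OCc3cc(c(co3)O)=O)=O)[C@H:5]3[CH:6]=[CH:2][C@@H:7]2C3)c1`.

The forecaster reasoned that the cyclopentadiene would be the electron-rich partner and that the C8-C9 double bond would receive it. The drawing shows a Diels-Alder reaction.

I read the drawing myself before going on. In the substrate, C8 carries the methoxyphenyl ring and C9 carries the ester group. In the cyclopentadiene, C7 and C5 are the two ends of the diene. In the product, C8-C7 and C9-C5 are new bonds. C8-C9 turns into a single bond. C2-C6 turns into a double bond. C7-C2 and C6-C5 drop to single bonds. That settles the atoms for me.

The forecaster had the drawings, the bonds that change, the method and what was asked, but no number.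

The forecaster judged the alkene to be only moderately activated. It reasoned that the ester group would lower the acceptor orbital. It thought that the methoxyphenyl ring on C8 would donate electrons into the alkene. It expected that conjugation to be largely lost at the transition state. It also expected the ortho methoxy group to twist the ring as C8 pyramidalised. It reasoned that contacts between the large ring surfaces would be partly lost at the transition state and would add to the height. It guessed one figure for the barrier from these points.

The forecaster reasoned that an ester alone would favour C8, since that carbon should carry the largest acceptor orbital coefficient. It argued that the aryl group on C8 would reduce its electrophilicity and impede approach. It thought that bonding at C9 would leave benzylic stabilisation at C8. It concluded that these influences would largely cancel any imbalance between the two bonds and might slightly reverse it. It guessed a figure for each bond, with C9-C5 slightly shorter than C8-C7.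

Now I turn to the calculation. The origin of both energies and geometries is the neural network potential OrbMol v2. The potential was fitted to ωB97M-V/def2-TZVPD. A small network trained on related steps at the potential's target DFT level corrected geometries and energies alike. Barriers are counted from the complex of both partners, as gas-phase electronic energy.

How high is the saddle point? The computation returns an activation barrier of 21.1 kcal/mol. The blind guess of 22.0 kcal/mol for the barrier lay 0.9 kcal/mol too high. The barrier starts from a single arrangement and conformer of the partners, and a lower one may exist.

What about the two sides of the step? Next comes a reaction energy of -17.0 kcal/mol, between the two end minima.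

I go to the bonds now, one group at a time. GFN2-xTB supplied both the charges and the Wiberg bond orders. The two new bonds show C8-C7 with a bond order of 0.35 at the saddle point and C9-C5 with a bond order of 0.30. In the alkene I find C8-C9 with a bond order of 1.40. In the ring of the cyclopentadiene I find C7-C2 with a bond order of 1.44, C2-C6 with a bond order of 1.41 and C6-C5 with a bond order of 1.46.

For scale I take the finished bonds: C8-C7 measuring 1.57 Å at the product end, and C9-C5 measuring 1.58 Å at the product end of the path.

Now the lengths at the transition state, one bond at a time. The optimised structure has a C8-C7 distance of 2.15 Å at the saddle point. The forecast of 2.26 Å for C8-C7 lay 0.11 Å too long. The partner bond comes next, with C9-C5 of length 2.23 Å at the saddle point. The guess of 2.15 Å for C9-C5 proved 0.08 Å too short. The forecast that C9-C5 would be shorter than C8-C7 did not hold. The carbonyl group on the alkene lies away from the diene (exo), and the other approach is not told here.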